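`Br/[CH:8]=[CH:7]/[CH:5]=[CH2:2].O=C/[CH:6]=[CH:1]/Cl`

I start with the ring. Six atoms take part: C2, C5, C7, C8, C1, C6. Four come from the diene `C=C/C=C/Br`, written with labels as `Br/[CH:8]=[CH:7]/[CH:5]=[CH2:2]`. Two come from the other partner `O=C/C=C/Cl`, written as `O=C/[CH:6]=[CH:1]/Cl`. I go round the ring bond by bond. C2-C6 forms. C8-C1 forms. That closes the ring. Inside the diene, C2-C5 drops to a single bond. C7-C8 drops to a single bond. Between them, C5-C7 rises to a double bond. In the other partner, C6-C1 drops to a single bond. The bromine stays on C8, the chlorine on C1, the aldehyde group on C6. The product is `O=C[C@@H]1CC=C[C@H](Br)[C@H]1Cl`. The saddle point is endo, with the diene s-cis.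

That settles the step. Now the number. How high is the barrier? And from which starting point, and at which level, do I count it? I fix a convention before I quote anything: the level is ωB97M-V/def2-TZVP//B3LYP-D3(BJ)/def2-SVP in the gas phase and the energies are given in electronic energy, unless something else is named; a barrier is counted from the separated molecules.

With that fixed, I write down a barrier of 18.3 kcal/mol in electronic energy above the separated molecules at ωB97M-V/def2-TZVP//B3LYP-D3(BJ)/def2-SVP in the gas phase.

There is a second starting point for the same saddle point. What does the climb come to from there? Here I find a barrier of 20.0 kcal/mol in electronic energy above the complex of the two partners at ωB97M-V/def2-TZVP//B3LYP-D3(BJ)/def2-SVP in the gas phase.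

How far apart do the two zeros lie at the level of the geometry itself? The computed answer: counted from the complex of the two partners the barrier in electronic energy at B3LYP-D3(BJ)/def2-SVP in the gas phase is 3.9 kcal/mol higher than counted from the separated molecules. The depth of the complex is no sharp number here: in a double-zeta basis close partners borrow each other's basis functions, and that lowers both the complex and the transition state by a few kcal/mol against the separated molecules.

Next, the level of theory. The geometries stay as they are. Only the energy on top of them changes. Side by side, the barrier in electronic energy above the separated molecules in the gas phase, always with the saddle point and the minima on both sides as optimised at B3LYP-D3(BJ)/def2-SVP, comes to 11.5 kcal/mol at B3LYP-D3(BJ)/def2-SVP, 11.8 kcal/mol at B3LYP-D3(BJ)/6-31G(d), 16.3 kcal/mol at B3LYP-D3(BJ)/def2-TZVP, 21.2 kcal/mol at ωB97X-D/def2-TZVP and 18.3 kcal/mol at ωB97M-V/def2-TZVP.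

I take the shifts one at a time, each against the level of the geometry. A swap of the basis comes up as the opening item: in electronic energy in the gas phase, the change from B3LYP-D3(BJ)/def2-SVP to B3LYP-D3(BJ)/6-31G(d)//B3LYP-D3(BJ)/def2-SVP moves the barrier, counted from the separated molecules, by 0.3 kcal/mol, which counts as about the same. Then the next basis: in electronic energy in the gas phase, the change from B3LYP-D3(BJ)/def2-SVP to B3LYP-D3(BJ)/def2-TZVP//B3LYP-D3(BJ)/def2-SVP raises the barrier, counted from the separated molecules, by 4.8 kcal/mol. Then another functional: in electronic energy in the gas phase, the change from B3LYP-D3(BJ)/def2-SVP to ωB97X-D/def2-TZVP//B3LYP-D3(BJ)/def2-SVP raises the barrier, counted from the separated molecules, by 9.7 kcal/mol.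

The medium is what remains. What does a continuum around the molecules do to the barrier? For toluene in one model, going from the gas phase to a conductor-like polarizable continuum model of toluene at B3LYP-D3(BJ)/def2-SVP, in electronic energy, moves the barrier, counted from the separated molecules, by 0.5 kcal/mol, which counts as about the same. In the second model of toluene, going from the gas phase to the SMD (solvation model based on density) continuum model of toluene at B3LYP-D3(BJ)/def2-SVP, in electronic energy, moves the barrier, counted from the separated molecules, by 0.6 kcal/mol, which counts as about the same. For acetonitrile, going from the gas phase to a conductor-like polarizable continuum model of acetonitrile at B3LYP-D3(BJ)/def2-SVP, in electronic energy, moves the barrier, counted from the separated molecules, by 0.8 kcal/mol, which counts as about the same. And in its second model, going from the gas phase to the SMD (solvation model based on density) continuum model of acetonitrile at B3LYP-D3(BJ)/def2-SVP, in electronic energy, moves the barrier, counted from the separated molecules, by 0.4 kcal/mol, which counts as about the same.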